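What could the forecaster see, and what not? It had the two drawn structures, the reactant `[H]/N=C(/[N:2]=[CH2:5])[NH:8]N` and the product `[H]/N=C(/[NH:2][CH2-:5])[N:8]=[NH2+]`, the bonds that change, the method and the medium. It had no energy, no length and no bond order. Anyone can read the rest off the drawings. H8 sits on N8, the nitrogen that also carries the amino group. N2 bears the methylene carbon C5 through a double bond. N8 and N2 are both attached to the same central carbon. In this step N8-H8 breaks and N2-H8 forms. The product is drawn with a negative formal charge on C5 and a positive one on the terminal nitrogen next to N8. At the saddle point the reacting atoms form a ring of four atoms.

From that much the forecaster reasoned toward a barrier. It reasoned that a hydrogen bridging two nitrogens across so small a ring would be forced away from a linear arrangement, and that this should be costly. The forecaster argued that the separated charges of the product should place it high above the neutral reactant in the gas phase. It expected the barrier to combine the cost of the four-membered shift with the cost of separating the charges. The forecaster inferred that the transition state would be late. The hydrogen should then already stand close to N2, and it should be well detached from N8.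

What has to be known to test this? To begin with, where the hydrogen stands at the saddle point. On the forming side, the optimised structure has an N2-H8 distance of 1.24 Å at the transition state, against an N2-H8 distance of 1.02 Å at the product end of the path. On that length, the blind forecast of 1.15 Å for N2-H8 at the transition state came out 0.09 Å too short, which counts as a hit. How far has the hydrogen left its old partner? The bond starts from an N8-H8 distance of 1.02 Å at the reactant end of the path, and the saddle point shows an N8-H8 distance of 1.42 Å at the transition state. The forecast of 1.45 Å for N8-H8 came out 0.03 Å too long, which counts as a hit.

Is this stationary point really the hydrogen's passage? The frequency analysis yields a single imaginary frequency of 1600i cm-1. Within that motion, of the stretching of the two forming and breaking bonds in the imaginary mode, N8-H8 makes up 56%, and of the stretching of the two forming and breaking bonds in the imaginary mode, N2-H8 makes up 44%.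

Lengths alone do not say how much of each bond is there. A convention is needed for that question: by bond order is meant the Wiberg bond order in the IAO basis, by charge the IAO charge, at B3LYP-D3(BJ)/def2-SVP. The calculation finds an N2-H8 bond order of 0.50 at the transition state and an N8-H8 bond order of 0.36. The bond to the methylene carbon has a C5-N2 bond order of 1.83. Counted as progress, N2-H8 has made 57% of its change in bond order, and N8-H8 has made 60% of its change in bond order. As for the course of the path, along the path the bonds change in one stage. Where along the path does the saddle point lie? The blind forecast that the transition state would be late does not hold: this is a central transition state.

What remains is the height. A second convention comes in here: unless something else is named, an energy here is an electronic energy at M06-2X/def2-TZVP on geometries from B3LYP-D3(BJ)/def2-SVP in the gas phase, and a barrier is counted from the minimum at the reactant end of the path. How high does the product end lie? Between the two minima the computed profile has a 29.0 kcal/mol reaction energy in electronic energy between the minima at the two ends of the path at M06-2X/def2-TZVP//B3LYP-D3(BJ)/def2-SVP in the gas phase. And the climb itself? The passage of H8 through the ring of four atoms costs a 46.5 kcal/mol barrier in electronic energy above the minimum at the reactant end of the path at M06-2X/def2-TZVP//B3LYP-D3(BJ)/def2-SVP in the gas phase. Concerning this height, the blind forecast of 50.0 kcal/mol for the barrier in electronic energy above the minimum at the reactant end of the path at M06-2X/def2-TZVP//B3LYP-D3(BJ)/def2-SVP in the gas phase came out 3.5 kcal/mol too high.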